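`COc1ccc(S(=O)(=O)[NH:1][c:5]2ccc[n:3][c:4]2-[c:9]2[cH:6]ccc[c:7]2[O:8]C)cc1`

The molecule holds a pyridine ring and a methoxybenzene ring joined directly through C4-C9, and a second methoxybenzene ring that hangs off the pyridine at C5 through a sulfonamide link: `COc1ccc(S(=O)(=O)[NH:1][c:5]2ccc[n:3][c:4]2-[c:9]2[cH:6]ccc[c:7]2[O:8]C)cc1`. Look at the biaryl part first, the one that sets the shape of this compound. The step is a rotation about the bond between two aromatic rings, through the plane. The sulfonyl group and the ring beyond it ride along as passengers in this note, and I leave them out of the account from here on. Next to the axis, C5 bears a nitrogen substituent, N3 is bare, C7 bears a methoxy group and C6 bears a hydrogen. Put labels on those neighbours before you go on: the sulfonamide nitrogen carries H1, C6 carries H6, and the methoxy group on C7 joins the ring through O8. On paper H1 and O8 belong to different rings, yet the single bond C4-C9 lets them swing toward each other or away. A neural network potential named OrbMol v2 gave both geometries and energies.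

The drawing alone leaves you with a handful of questions. How far out of one plane do the two rings sit at each end of the turn? Which pairs of atoms get nearest each other on the way through? Does H1 stay beside O8, or does the turn carry it off? Does the joining bond stretch at the top, and do the angles at C9 give way? And how much energy does the whole passage cost, going and returning?

Start with the overall motion. The angle between the two ring planes goes from about 50° in the form it leaves to 1° in the transition structure and to about 70° in the form it reaches. The torsion angle C5-C4-C9-C7 is -179° in the transition structure. Now the neighbours. Going through the plane brings C5 past C6 and N3 past C7. Each of those meetings has its own number. At the transition state, where C5 meets C6, H1···H6 is down to 1.80 Å. Where N3 passes C7, the nearest approach is N3···O8 at 2.53 Å. The frame around the axis comes next. C4-C9 runs from 1.49 Å through 1.51 Å in the transition structure to 1.49 Å. At the transition state the angle C4-C9-C7 comes to 123°; it is 125° in the form it leaves and 120° in the form it reaches. Last comes the sulfonamide hydrogen. The distance H1···O8 runs from 1.9 Å through 5.5 Å at the transition state to 4.1 Å.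

Now the cost. The measure is gas-phase electronic energy, from the starting form, where nothing else is named. The passage takes a climb of 19.5 kcal/mol in electronic energy to the saddle point. The path was followed from one starting conformer. The calculation adds 19.6 kcal/mol as the free energy of activation at 298 K (Grimme's treatment of low modes). Keep the provenance in mind when you use these figures. The potential imitates ωB97M-V with def2-TZVPD. Then the end points. Counted from the start, the final form is 3.1 kcal/mol higher in electronic energy. The ledger closes with a barrier of 16.4 kcal/mol in electronic energy for the way back. The free energy of the step at 298 K comes to 2.8 kcal/mol. One limit on this note remains. Only this passage was computed, not the one that brings C5 past C7.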